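Looking at `[H]/N=[C:3](N)\[C:4](C)=[N:8]\O` beside `[H]/N=[C:3](N)\[N+:8](O)=[C-:4]\C`, the forecaster thought of a shift of one carbon from a neighbour to the next atom along. Let us put that on the board. C3 carries the imine nitrogen and the amino group. C4 carries the methyl group and is doubly bonded to N8, and N8 carries the hydroxyl group. On the product side C3 hangs on N8, the hydroxyl group is still there, N8 is drawn with a positive formal charge and C4 with a negative one. Two bonds change in the drawing. C3-N8 forms. C3-C4 breaks. The three atoms C3, C4 and N8 make up a ring of three at the transition state.

Now the reasoning from the structures alone. The forecaster reasoned that nothing departs from N8, so that the nitrogen would have to take up the positive charge itself. It reasoned that the methyl group should offer little help to the negative character growing on C4. The forecaster judged that the hydroxyl-bearing nitrogen would be a poor place for an incoming carbon. It thought that the migrating carbon could steady the bridged arrangement somewhat. From these points the forecaster concluded that the transition state should look like the charge-separated product, and it therefore expected a late one. For the geometry, the forecaster pictured the old bond to C4 as stretched past an ordinary single bond, and it expected the new bond to N8 to be already fairly short. With no departing group to pay for the change, the forecaster expected a very high barrier.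

We turn to the calculation, geometry before energy. As for the course of the path, the path has a single stage. The bond that has to go starts as C3-C4 measuring 1.51 Å at the reactant end of the path. At the saddle point the calculation gives 1.62 Å for C3-N8 and 1.85 Å for C3-C4 at the transition state. The new bond ends as C3-N8 measuring 1.47 Å at the product end of the path.

How far along are the two bonds? A word on terms: by bond order is meant the Wiberg bond order in the IAO basis, by charge the IAO charge, at B3LYP-D3(BJ)/def2-SVP. The calculation gives C3-N8 with a bond order of 0.63 at the transition state and C3-C4 with a bond order of 0.40. Read as progress, on average the two forming and breaking bonds stand at 64% of their change in bond order.

And the charges on the drawn carbanion centre? The calculation puts a charge of 0.11 e on C4 at the reactant end of the path, and then a charge of -0.03 e on C4 at the transition state.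

Now we need the energies, and the convention goes on the board once: what follows is electronic energy at ωB97M-V/def2-TZVP on geometries from B3LYP-D3(BJ)/def2-SVP in the gas phase wherever nothing else is named, with each barrier counted from the minimum at the reactant end of the path. For the climb the calculation gives a 76.0 kcal/mol barrier in electronic energy above the minimum at the reactant end of the path at ωB97M-V/def2-TZVP//B3LYP-D3(BJ)/def2-SVP in the gas phase. Across the whole step it gives a reaction energy of 41.7 kcal/mol in electronic energy between the minima at the two ends of the path at ωB97M-V/def2-TZVP//B3LYP-D3(BJ)/def2-SVP in the gas phase.

That leaves the verdicts, item by item. On the position of the saddle point, the blind forecast that the transition state would be late holds: this is a late transition state. On the new bond, the blind forecast of 1.85 Å for C3-N8 at the transition state came out 0.23 Å too long. On the old bond, the forecast of 2.05 Å for C3-C4 came out 0.20 Å too long. On the height, the blind forecast of 58.0 kcal/mol for the barrier in electronic energy above the minimum at the reactant end of the path at ωB97M-V/def2-TZVP//B3LYP-D3(BJ)/def2-SVP in the gas phase came out 18.0 kcal/mol too low.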